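`CC/[CH:7]=[N+:5](/C)[CH2-:3].CC(C)[C:4]#[CH:9]>>CC[C@H:7]1[N:5](C)[CH2:3][C:4](C(C)C)=[CH:9]1`

`C/[N+:5]([CH2-:3])=[CH:7]/[C:1](C)=O.CC(C)[C:4]#[CH:9]>>CC(C)[C:4]1=[CH:9][C@@H:7]([C:1](C)=O)[N:5](C)[CH2:3]1`

Read from left to right, both reactions drawn here are of one class: each is a 1,3-dipolar cycloaddition of an azomethine ylide to an alkyne.

The two structures differ at one position: C7 of the ylide carries an ethyl group in the ethyl member and an acetyl group in the acetyl member. The rest of the drawing is common to both. Each ylide is a chain of three atoms, C7, N5 and C3. N5 bears a methyl group and a formal positive charge and is double-bonded to C7, and C3 is a methylene end with a formal negative charge. The partner in both reactions is the same terminal alkyne, in which C4 bears an isopropyl group and C9 bears a hydrogen. Two bonds form, C7-C9 and C3-C4. As drawn, no bond breaks: the carbon-nitrogen double bond at C7 appears as a single bond in the products, and C9-C4 appears as a double bond. The changed group sits directly on C7, an atom that gains a bond; in the acetyl member it is joined there through its carbonyl carbon C1, which bears a methyl group and the oxygen. Each product is a neutral five-membered ring of N5, C3, C4, C9 and C7, in which C7 is a stereocentre drawn with one configuration.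

At 1.0 kcal/mol or less a gap counts as too close to call; both levels use one set of geometries, optimised at B3LYP-D3(BJ)/def2-SVP; both members' barriers are counted from the separated molecules; every barrier below is an electronic energy in the gas phase.

At M06-2X/def2-TZVP the barrier is 3.1 kcal/mol for the ethyl member and 7.8 kcal/mol for the acetyl member; the gap is 4.7 kcal/mol, and the lower barrier is the ethyl member's.

At ωB97M-V/def2-TZVP the calculation gives 2.7 kcal/mol for the ethyl member and 7.2 kcal/mol for the acetyl member: the two lie 4.5 kcal/mol apart, and the ethyl member has the lower barrier.

Set against M06-2X/def2-TZVP, ωB97M-V/def2-TZVP moves the ethyl member's barrier by -0.4 kcal/mol and the acetyl member's by -0.6 kcal/mol; with its sign, as the acetyl member's barrier less the ethyl member's, the gap reads +4.7 kcal/mol and then +4.5 kcal/mol: a move of 0.2 kcal/mol.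

Over 178 counted pairs, made of 177 reactions of this class, 0.8 kcal/mol is the median size of a barrier's move and 0.2 kcal/mol that of a gap's; eight of ten gaps move by 0.3 kcal/mol or less; taken over the 111 pairs whose gap is called at M06-2X/def2-TZVP: the same order at ωB97M-V/def2-TZVP in 104, the other order in none, too close to call in 7; the class's count takes in this pair too.

When a further pair of the class is taken up, take the gap at M06-2X/def2-TZVP as the estimate of the gap at ωB97M-V/def2-TZVP, usually to within 0.3 kcal/mol; against a gap's 0.2 kcal/mol, a barrier's own median move is 0.8 kcal/mol: twice as much or more; none of these numbers says how accurate either level is.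

Here the gap moves by 0.2 kcal/mol, which is within the allowance of 0.3 kcal/mol; the ethyl member has the lower barrier at M06-2X/def2-TZVP and at ωB97M-V/def2-TZVP alike: the order holds.

How often such an estimate holds was counted on some computed cases of the class; for further cases it may hold less often.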